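`c1(ccccc1)[C@H](C1CCN(CC1)c1ccc(NC(=O)[C@@H]2CCOC2)cc1F)[C:2]([N:3]([CH2:1][CH3:4])[CH2:5]C)=[O:6]`

A carbonyl group and a nitrogen atom with ethyl groups flank the moving bond. On the carbon side stand O6 and a methine carbon that holds a phenyl ring and a piperidine ring. On the nitrogen side stand the methylene carbons C1 and C5, and C4 is the methyl end of the ethyl group on C1. The full structure is `c1(ccccc1)[C@H](C1CCN(CC1)c1ccc(NC(=O)[C@@H]2CCOC2)cc1F)[C:2]([N:3]([CH2:1][CH3:4])[CH2:5]C)=[O:6]`.

What happens here is a rotation about the bond from carbon to nitrogen of a tertiary amide. The piperidine nitrogen carries a fluorinated phenyl ring, and that ring bears a secondary amide joined to a tetrahydrofuran ring; this whole arm hangs several bonds away from C2-N3. Both geometries and energies stem from a neural network potential named OrbMol v2.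

The drawing gives the connections and leaves the path open. Which ethyl group stands beside O6 at each end of the motion? How do C1 and C5 stand against the carbonyl plane at the top? Does N3 keep its bonds in a single plane during the passage? What happens to C2-N3 and C2-O6 on the way up? Do the ethyl groups hold still about their own bonds to nitrogen? What does the passage cost, and do its ends differ in energy?

Torsions describe the passage first. In the starting form C1 stands on the side of O6, and in the final form C5 does. The torsion angle O6-C2-N3-C1 reads 79° at the top of the barrier, against about 0° in the starting form and about -175° in the final form. The dihedral angle O6-C2-N3-C5 goes from about 175° through -53° at the top of the barrier to about 0°. At the top of the barrier C1 and C5 straddle the carbonyl plane and lean toward O6.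

Next come the atoms around the nitrogen. In the starting form the total of the bond angles around N3 is 360°, at the top of the barrier about 340°, in the final form 360°. In the starting form C2-N3 is 1.36 Å, at the top of the barrier 1.43 Å, in the final form 1.36 Å. C2-O6 is 1.23 Å in the starting form, 1.21 Å at the top of the barrier and 1.23 Å in the final form.

The ethyl groups enter the picture as well. The torsion C4-C1-N3-C5 is about -90° in the starting form, -169° at the top of the barrier and about 65° in the final form. A turn about C1-N3 comes with the motion.

OrbMol v2 was trained to match ωB97M-V with def2-TZVPD. The energies belong to the three geometries just described. Gas-phase electronic energy is meant, counted from the starting minimum. The passage requires a climb of 19.2 kcal/mol to the saddle point. The path began from one initial conformer. End minus start is 0.2 kcal/mol, too little to call one the lower. Only one of the two ways over the top was computed.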